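Groups first, read straight off the drawing: `Cl[C:5]1=[CH:9]C[CH:7]=[CH:1]1.C/[N:2]=[CH:3]/C1CCC1>>C[N:2]1[C@@H:7]2C[C@@H:9]([C:5](Cl)=[CH:1]2)[C@H:3]1C1CCC1`. Chlorine sits on C5, which is double-bonded to C9, one of the two reacting ends of the ring. The other end, C7, is double-bonded to C1, which carries only hydrogen. A methylene group links C7 and C9 in the five-membered ring. On the other partner, a methyl group sits on N2 and a cyclobutyl group on C3. The step drawn here, read from left to right, is a hetero-Diels-Alder reaction of a diene with a heterodienophile. C9-C3 forms and C7-N2 forms. C3-N2, C9-C5 and C1-C7 each drop to a single bond, and C5-C1 rises to a double bond. At the transition state the reacting atoms form a ring of six atoms, endo with the cyclobutyl group as reference.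

The forecaster reasoned that the ring would hold the diene ready to react, with no conformational penalty. The forecaster judged the net effect of the chlorine on the barrier to be small. The forecaster thought the imine the weaker link, since it carried no electron-withdrawing activation. The cyclobutyl group on C3 should add hindrance near the forming C9-C3 bond. The forecaster expected a clearly raised barrier that would still not be prohibitive. Two new sigma bonds should replace two pi bonds, and the bridged framework should cost some energy. The forecaster reasoned that losing the carbon-nitrogen pi bond would cost extra, and it expected a step still clearly downhill.

On to the saddle point. Unless the sentence names something else, read every energy as electronic energy at ωB97M-V/def2-TZVP on geometries from B3LYP-D3(BJ)/def2-SVP in the gas phase and every barrier as measured from the separated molecules. The calculation gives a barrier that comes to 25.0 kcal/mol above the separated molecules, in electronic energy at ωB97M-V/def2-TZVP//B3LYP-D3(BJ)/def2-SVP in the gas phase. On the height of the climb: the blind forecast of 26.0 kcal/mol for the barrier in electronic energy above the separated molecules at ωB97M-V/def2-TZVP//B3LYP-D3(BJ)/def2-SVP in the gas phase proved 1.0 kcal/mol too high, which counts as a hit.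

Next comes a barrier that comes to 26.9 kcal/mol above the separated molecules, in electronic energy with zero-point energy at ωB97M-V/def2-TZVP//B3LYP-D3(BJ)/def2-SVP in the gas phase. The kind after that brings a barrier that comes to 26.0 kcal/mol above the separated molecules, in enthalpy at ωB97M-V/def2-TZVP//B3LYP-D3(BJ)/def2-SVP in the gas phase.

The quantity that enters a rate is the climb to the saddle point with the thermal and entropic terms at a given temperature counted in.

For this step the computed value is a barrier that comes to 41.0 kcal/mol above the separated molecules, in free energy (harmonic, 1 atm) at ωB97M-V/def2-TZVP//B3LYP-D3(BJ)/def2-SVP in the gas phase. The treatment of the low modes then leaves a barrier that comes to 41.3 kcal/mol above the separated molecules, in free energy (low modes after Grimme, 1 atm) at ωB97M-V/def2-TZVP//B3LYP-D3(BJ)/def2-SVP in the gas phase. Changing the standard state gives a barrier that comes to 39.1 kcal/mol above the separated molecules, in free energy (harmonic, 1 M) at ωB97M-V/def2-TZVP//B3LYP-D3(BJ)/def2-SVP in the gas phase and a barrier that comes to 39.4 kcal/mol above the separated molecules, in free energy (low modes after Grimme, 1 M) at ωB97M-V/def2-TZVP//B3LYP-D3(BJ)/def2-SVP in the gas phase.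

Now to where the step leads. The geometry method gives a reaction energy that comes to -10.1 kcal/mol between the minima at the two ends of the path, in electronic energy at B3LYP-D3(BJ)/def2-SVP in the gas phase. The path closes with a reaction energy that comes to -13.4 kcal/mol between the minima at the two ends of the path, in electronic energy at ωB97M-V/def2-TZVP//B3LYP-D3(BJ)/def2-SVP in the gas phase. The two sides show a reaction energy that comes to -17.4 kcal/mol between the separate, relaxed molecules of the two sides, in electronic energy at ωB97M-V/def2-TZVP//B3LYP-D3(BJ)/def2-SVP in the gas phase. The blind forecast of -27.0 kcal/mol for the reaction energy in electronic energy between the separate, relaxed molecules of the two sides at ωB97M-V/def2-TZVP//B3LYP-D3(BJ)/def2-SVP in the gas phase proved 9.6 kcal/mol too low.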